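`C[C:2](N)=[CH2:8].C[NH:9][CH:4]=O>>C[C:2](N)([CH:4]=O)[CH2:8][NH:9]C` is the first reaction; `O=[CH:11]O.C[C:10](N)=[O:5]>>C[CH:10](N)[O:5][C:11](=O)O` is the second reaction. When an amino-substituted propene inserts into the carbon-nitrogen bond of a methylated formamide, and the carbonyl group of acetamide inserts into the carbon-hydrogen bond of formic acid, do the two barriers lie close to each other both in electronic energy and in free energy?

The first reaction starts from an alkene and an amide. The alkene `C[C:2](N)=[CH2:8]` is a propene with an amino group on its inner carbon: C2 carries the amino group, a methyl group and the double bond to the methylene end C8. The amide `C[NH:9][CH:4]=O` is a formamide: C4 holds the carbonyl oxygen and its own hydrogen, and N9 links C4 to a methyl group and holds a hydrogen. The bond that is cut is the amide link itself: N9-C4 breaks. Its two ends add across the alkene. C4-C2 forms, and N9-C8 forms. C2-C8 drops to a single bond. At the saddle point the reacting atoms form a ring of four atoms: C2, C8, N9 and C4. In the product `C[C:2](N)([CH:4]=O)[CH2:8][NH:9]C`, C2 bears four different groups: the methyl group, the amino group, the formyl group around C4 and the methylene group C8, which now leads on to N9. What was a formamide has come apart into an aldehyde group on C2 and a secondary amine on C8. The carbonyl group around C4 stays a carbonyl group throughout, and every hydrogen stays on the atom that carries it in the drawing.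

The second reaction starts from formic acid and acetamide. In formic acid `O=[CH:11]O`, the carbon C11 is bonded to the hydrogen H11, to a carbonyl oxygen and to a hydroxyl group. In acetamide `C[C:10](N)=[O:5]`, the carbon C10 is bonded to a methyl group, to an amino group and, by a double bond, to the oxygen O5. Here the bond that is cut ends in a hydrogen: C11-H11 breaks. Its two ends add across the carbonyl group of the amide. C10-H11 forms, and O5-C11 forms. C10-O5 drops to a single bond. The reacting atoms at the saddle point form a ring of four atoms: C10, O5, C11 and H11. In the product `C[CH:10](N)[O:5][C:11](=O)O`, C10 carries the methyl group, the amino group, the former H11 and O5. C11 now carries three oxygens: O5, the carbonyl oxygen and the hydroxyl oxygen. The product is a monoester of carbonic acid, and the amide group of the start is gone.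

The two drawings share a form. In each, a single bond is cut and its two ends add across a double bond, and in each the ring of reacting atoms has four members. The double bond that takes up the two ends is a carbon-carbon bond in the first reaction and a carbon-oxygen bond in the second. The single bond that is cut is a carbon-nitrogen bond in the first reaction and a carbon-hydrogen bond in the second. An amide stands in both drawings, in opposite roles: in the first reaction its own link is cut, and in the second its carbonyl group takes up the two ends. Hydrogens sit, in the first reaction, on the methyl groups, the amino group, the methylene end, the formyl carbon and the amide nitrogen; in the second reaction they sit on the methyl group, the amino group, the hydroxyl group and the carbon of formic acid.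

Seen side by side, in the second reaction a hydrogen is among the atoms whose bonds form or break, in the first reaction none is; both start from two molecules and end as one; the two are paired because their electronic barriers lie within 5.0 kcal/mol, their heavy atoms within three, they share no molecule and are not of one class. Each barrier is counted from the separated molecules; all stand at ωB97M-V/def2-TZVP on geometries from B3LYP-D3(BJ)/def2-SVP in the gas phase. A frequency calculation at B3LYP-D3(BJ)/def2-SVP gives the zero-point and thermal terms; the temperature is 298.15 K. For the first reaction, in kcal/mol: 62.9 in electronic energy, 63.8 with zero-point energy, 63.0 as an enthalpy, 76.7 as a free energy (harmonic, 1 atm), 74.9 as a free energy (low modes after Grimme, 1 M). For the second reaction, in kcal/mol: 63.4 in electronic energy, 63.2 with zero-point energy, 62.0 as an enthalpy, 76.2 as a free energy (harmonic, 1 atm), 74.1 as a free energy (low modes after Grimme, 1 M). From 1 atm to 1 M both free-energy barriers fall by 1.9 kcal/mol at 298.15 K (RT ln 24.46): in each reaction two molecules become one saddle point. Apart from the standard state, the last step moves the first reaction's barrier by +0.1 and the second's by -0.2 kcal/mol: the low modes' treatment after Grimme.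

The two barriers lie within 1.0 kcal/mol of each other at both ends of the series, in electronic energy and in free energy (low modes after Grimme, 1 M). Zero-point energy gives +1.1, the step to enthalpy +0.4, the step to free energy -0.5 and the last step +0.3 kcal/mol to the first reaction's barrier less the second's: in sum +1.3 kcal/mol, from -0.5 kcal/mol in electronic energy to +0.8 kcal/mol in free energy (low modes after Grimme, 1 M); a plus raises the first reaction's barrier against the second's. Of the four steps zero-point energy moves the gap most; among pairs of this kind (a hydrogen at the changing bonds in one reaction alone; both from two molecules to one) chosen as this one is, computed alike, in which one step leads at all, it is that step in 57 of every 100. Adding zero-point energy moves the second reaction's barrier by -0.2 and the first reaction's by +0.9 kcal/mol: the second reaction's step is the lower.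

The bond C11-H11 breaks in the second reaction, and it sits in formic acid, between the central carbon and the hydrogen H11. The drawings show twelve bonds to hydrogen at the start of the first reaction and seven at the start of the second. Above 2,500 cm-1 the first reaction has twelve modes in the two separate molecules and twelve at the saddle point, the second seven and six; in both the first count equals the number of bonds to hydrogen atoms; the second reaction has one such mode fewer at its saddle point and one bond to hydrogen that breaks, C11-H11; the first reaction has none fewer and none that breaks. Of the two zero-point steps the modes above 2,500 cm-1 give -0.8 in the first reaction and -4.3 kcal/mol in the second, the lower in the second reaction; all other modes together give +1.7 in the first and +4.1 kcal/mol in the second. What the modes above 2,500 cm-1 take in the second reaction, all other modes together about give back. The zero-point step is the lower where a hydrogen is among the atoms whose bonds form or break, as in 67 of 100 pairs of this kind; here every pair of the kind is counted, whichever step leads, and only the two zero-point steps are compared.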